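How much does the barrier of `CO/[CH:7]=[CH:6]/COC/[CH:9]=[C:4](\F)[CH:3]=[CH2:8]>>CO[C@@H:7]1[CH2:8][CH:3]=[C:4](F)[C@@H:9]2COC[C@H:6]21` depend on the level of theory I pick?

Let us start with the bonds. C8-C7 forms and C9-C6 forms, and no bond in the drawing breaks outright. The neighbouring bonds answer to those two new ones: C8-C3 drops to a single bond, C4-C9 drops to a single bond, C7-C6 drops to a single bond, and C3-C4 rises to a double bond. Now walk along the chain. The fluorine stays on C4, the methoxy group stays on C7, and the tether from C6 through a methylene, the oxygen and a second methylene to C9 stays intact. The drawn product therefore holds a six-membered carbon ring fused to a five-membered ring that contains the oxygen.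

The step drawn here, read from left to right, is an intramolecular Diels-Alder reaction.

At the saddle point of this step, the ring fusion is trans.

Now to your question, for this one saddle point. The saddle point and the minima on both sides were optimised at B3LYP-D3(BJ)/def2-SVP, and each other level here is a single point on those structures. The level is B3LYP-D3(BJ)/def2-SVP in the gas phase, the energies are given in electronic energy and a barrier is counted from the reactant at its lowest located minimum, unless something else is named. What does each other level do to the barrier? And what number does each level give?

Take the shifts one at a time. First comes the level that differs in its basis set alone: going from B3LYP-D3(BJ)/def2-SVP to B3LYP-D3(BJ)/6-31G(d)//B3LYP-D3(BJ)/def2-SVP, in electronic energy in the gas phase, moves the barrier, counted from the reactant at its lowest located minimum, by 0.3 kcal/mol: the two values count as about the same. Next, a different functional and a different basis set arrive at once: going from B3LYP-D3(BJ)/def2-SVP to M06-2X/def2-TZVP//B3LYP-D3(BJ)/def2-SVP, in electronic energy in the gas phase, raises the barrier, counted from the reactant at its lowest located minimum, by 4.6 kcal/mol. Another such pair is the third case: going from B3LYP-D3(BJ)/def2-SVP to PBE0-D3(BJ)/def2-TZVP//B3LYP-D3(BJ)/def2-SVP, in electronic energy in the gas phase, lowers the barrier, counted from the reactant at its lowest located minimum, by 1.2 kcal/mol. The fourth case completes the series: going from B3LYP-D3(BJ)/def2-SVP to ωB97X-D/6-311+G(d,p)//B3LYP-D3(BJ)/def2-SVP, in electronic energy in the gas phase, raises the barrier, counted from the reactant at its lowest located minimum, by 4.5 kcal/mol.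

With the shifts in hand, what are the barriers themselves? One set of structures, the saddle point and the minima on both sides as optimised at B3LYP-D3(BJ)/def2-SVP, gives a barrier in electronic energy above the reactant at its lowest located minimum in the gas phase of 30.5 kcal/mol at B3LYP-D3(BJ)/def2-SVP, 30.8 kcal/mol at B3LYP-D3(BJ)/6-31G(d), 35.1 kcal/mol at M06-2X/def2-TZVP, 29.3 kcal/mol at PBE0-D3(BJ)/def2-TZVP and 35.0 kcal/mol at ωB97X-D/6-311+G(d,p).

Now the reaction energies, taken in the same order of levels. The level of the geometry gives a reaction energy of -28.3 kcal/mol at B3LYP-D3(BJ)/def2-SVP in the gas phase, in electronic energy, between the reactant and the product, each at its lowest located minimum. With the basis set swapped, the calculation has a reaction energy of -28.3 kcal/mol at B3LYP-D3(BJ)/6-31G(d)//B3LYP-D3(BJ)/def2-SVP in the gas phase, in electronic energy, between the reactant and the product, each at its lowest located minimum. Next in line stands a reaction energy of -29.6 kcal/mol at M06-2X/def2-TZVP//B3LYP-D3(BJ)/def2-SVP in the gas phase, in electronic energy, between the reactant and the product, each at its lowest located minimum. After it comes a reaction energy of -35.1 kcal/mol at PBE0-D3(BJ)/def2-TZVP//B3LYP-D3(BJ)/def2-SVP in the gas phase, in electronic energy, between the reactant and the product, each at its lowest located minimum. The series closes with a reaction energy of -33.4 kcal/mol at ωB97X-D/6-311+G(d,p)//B3LYP-D3(BJ)/def2-SVP in the gas phase, in electronic energy, between the reactant and the product, each at its lowest located minimum.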